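`CC[N+:9](=[CH2:3])[O-:4].FC(F)[C:8]#[CH:5]`

The ring I care about has five atoms, C3, N9, O4, C5 and C8, and it comes from two small molecules as drawn here: `CC[N+:9](=[CH2:3])[O-:4].FC(F)[C:8]#[CH:5]>>CC[N:9]1[CH2:3][C:8](C(F)F)=[CH:5][O:4]1`. As drawn, from left to right, this step is a 1,3-dipolar cycloaddition of a nitrone to an alkyne. On the left stands the nitrone `[CH2:3]=[N+:9]([O-:4])CC`, whose working stretch runs from the methylene carbon C3 through N9 to O4. N9 bears an ethyl group and the formal plus charge, and O4 bears the formal minus charge. Its partner is the terminal alkyne `[CH:5]#[C:8]C(F)F`, in which C5 is the end carbon with one hydrogen and C8 carries the difluoromethyl group. On the right stands one neutral molecule, `CC[N:9]1[CH2:3][C:8](C(F)F)=[CH:5][O:4]1`, a ring with nitrogen and oxygen side by side. Two bonds are new on the product side. C3-C8 forms between the methylene carbon of the nitrone and the alkyne carbon with the difluoromethyl group. O4-C5 forms between the nitrone oxygen and the alkyne carbon with the hydrogen. Gone on the product side are the double bond C3-N9, which drops to a single bond, and the triple bond C8-C5, which drops to a double bond. The formal charges on N9 and O4 are gone as well. In this class two molecules become one; both reaction energies are differences between the separate, relaxed molecules of the two sides, product side less reactant side; energies, geometries and harmonic frequencies alike come from B3LYP-D3(BJ)/def2-SVP, gas phase. This step's reaction energy is -56.0 kcal/mol in electronic energy and -51.8 kcal/mol with zero-point energy: a correction of +4.2 kcal/mol. Zero-point energy is what vibrations hold even at absolute zero; where two molecules join, part of their translation and rotation turns into new vibrations, which add to the product side's zero-point energy. For the 22,029 computed steps of whatever class in which two molecules become one, the largest with 28 non-hydrogen atoms, the corrections centre on a median of +4.5 kcal/mol, with four in five between +3.4 kcal/mol and +5.6 kcal/mol; so a step of no known class is estimated by its electronic reaction energy plus 4.5 kcal/mol, with 1.1 kcal/mol as the margin. That margin comes from the classes counted, most of them cycloadditions, and holds less often outside them. In this class by itself 424 steps are counted: a median correction of +3.9 kcal/mol, with four in five from +3.3 kcal/mol to +4.3 kcal/mol; this step lies inside that range. The reaction energy with zero-point energy of a further step of this class is estimated by its electronic reaction energy plus 3.9 kcal/mol, the margin being 0.6 kcal/mol, that range's farthest reach from its median; what the margin covers is the correction's spread, not the error of a reaction energy. For this step the count of molecules alone leads to -51.5 kcal/mol, the calculation to -51.8 kcal/mol: a gap of 0.3 kcal/mol, inside the count's margin of 1.1 kcal/mol. With the class's median instead, -56.0 kcal/mol plus 3.9 kcal/mol makes -52.1 kcal/mol, 0.3 kcal/mol away from the computed -51.8 kcal/mol, inside the class's margin of 0.6 kcal/mol; the two estimates are equally close.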